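The ring of atoms in which the bonds change spans both molecules of this reaction: `C1C[N+:6]([O-:5])=[CH:2]C1.CCC[C:4]#[N:1]>>CCC[C:4]1=[N:1][C@@H:2]2CCC[N:6]2[O:5]1`. As drawn, from left to right, this step is a 1,3-dipolar cycloaddition of a nitrone to a cyano group. The nitrone `[O-:5][N+:6]1=[CH:2]CCC1` is a five-membered ring made up of N6, C2 and three methylene groups. N6 is double-bonded to C2 and bears O5; the drawing places a positive formal charge on N6 and a negative formal charge on O5. C2 carries one hydrogen. Its partner, `CCC[C:4]#[N:1]`, is butanenitrile, in which C4 and N1 make up the cyano group, joined by a triple bond. C4 bears a propyl chain, and N1 is a terminal atom with no substituent. The product `CCC[C:4]1=[N:1][C@@H:2]2CCC[N:6]2[O:5]1` is a single neutral molecule with two five-membered rings that share the C2-N6 bond. One ring is that of the nitrone; the other consists of C2, N1, C4, O5 and N6. Two bonds form: C2-N1 joins the nitrone carbon to the cyano nitrogen, and O5-C4 joins the nitrone oxygen to the cyano carbon. C2-N6 drops to a single bond, and N1-C4 drops to a double bond. Both formal charges are gone on the product side. C2 is a stereocentre in the product, drawn with one configuration. Geometries, harmonic frequencies and energies are all computed at B3LYP-D3(BJ)/def2-SVP in the gas phase; the class is one in which two molecules become one; both reaction energies are differences between the separate, relaxed molecules of the two sides, product side less reactant side. This step has an electronic reaction energy of -26.6 kcal/mol; with zero-point energy it stands at -22.8 kcal/mol: a correction of +3.8 kcal/mol. Zero-point energy is what vibrations hold even at absolute zero; where two molecules join, part of their translation and rotation turns into new vibrations, which add to the product side's zero-point energy. For the 22,029 computed steps of whatever class in which two molecules become one, the largest with 28 non-hydrogen atoms, the corrections have their median at +4.5 kcal/mol; +3.4 kcal/mol to +5.6 kcal/mol holds four in five; without a class to go by, the estimate is the electronic reaction energy plus 4.5 kcal/mol, give or take 1.1 kcal/mol. That count is mostly of cycloadditions, though, and a whole class of any kind can lie outside its margin. Narrowed to this class (67 counted steps) the median correction is +3.6 kcal/mol and four in five fall between +3.3 kcal/mol and +3.8 kcal/mol; this step's own correction lies at the upper end of that range. To estimate the reaction energy with zero-point energy of a further step of this class, add 3.6 kcal/mol to its electronic reaction energy and allow 0.3 kcal/mol (how far that range reaches from its median); both margins are on the correction between the two kinds of energy, neither on the level's own error. On this step, by the count of molecules alone, -26.6 kcal/mol plus 4.5 kcal/mol gives -22.1 kcal/mol, 0.7 kcal/mol from the computed -22.8 kcal/mol: inside the count's margin of 1.1 kcal/mol. With the class's median instead, -26.6 kcal/mol plus 3.6 kcal/mol makes -23.0 kcal/mol, 0.2 kcal/mol away from the computed -22.8 kcal/mol, inside the class's margin of 0.3 kcal/mol; the nearer estimate is the class's.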